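Which bonds have to be made and broken in `C[C:7](C)=[C:1](C)[C@@:8](C)(N)[OH:6]>>C[C:7](C)([OH:6])/[C:1](C)=[C:8](/C)N`?

C7-O6 is the bond to make and C8-O6 the bond to break. A carbon-oxygen bond forms, a carbon-oxygen bond breaks, a carbon-carbon single bond becomes a double bond and a carbon-carbon double bond becomes a single bond: this step and the other members of its class, steps that start from one molecule, taken from two public data sets and computed anew, share this pattern of bonds. For the class it counts which bonds change and which of them share an atom, nothing else in the molecule; no member has more than 10 non-hydrogen atoms.

Look at the reactant as drawn: it is an open-chain molecule built on the three carbons C7, C1 and C8. C7 bears two methyl groups and is joined to C1 by a double bond. C1 carries one methyl group and a single bond to C8. C8 is a stereocentre with four different substituents: a methyl group, an amino group, the hydroxyl oxygen O6 and C1. The oxygen stands on one end of the three-carbon chain, and C7 at the other end has none. At the saddle point the reacting atoms C7, C1, C8 and O6 form a ring of four atoms. In the product, O6 is a hydroxyl group on C7, which now has four single bonds: to two methyl groups, to C1 and to O6. C1-C7 drops to a single bond and C8-C1 rises to a double bond, which joins C1, with its methyl group, to C8, with its methyl and amino groups. C8 is no longer a stereocentre.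

The geometries come from B3LYP-D3(BJ)/def2-SVP; the barriers, electronic energies in the gas phase, count from the minimum at the reactant end of the path. -1.3 kcal/mol: by so much this step's barrier moves from B3LYP/def2-SVP, 57.6 kcal/mol, to B3LYP-D3(BJ)/def2-SVP, 56.3 kcal/mol. The class's own record, 302 steps computed alike: a median move of -0.4 kcal/mol, eight of ten from -1.1 kcal/mol to +0.2 kcal/mol: this step lies under the lower end of that span. The class's median move is small, -0.4 kcal/mol, so it is the allowance that counts; take the barrier at B3LYP/def2-SVP of a next step computed alike and add the median of its class; the barrier at B3LYP-D3(BJ)/def2-SVP should lie within 0.7 kcal/mol of that: it held in eight of ten or more of these steps. Left as it stands, this step's 57.6 kcal/mol at B3LYP/def2-SVP lies 1.3 kcal/mol from its barrier at B3LYP-D3(BJ)/def2-SVP; the class's median added gives a sum of 57.2 kcal/mol, 0.9 kcal/mol away: outside the allowance. This step is one of the 302 steps counted.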